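Question: for the step `C[C@@H](O)[C@@H:2]([OH:3])[CH:6]=[O:7]>>C[C@@H](O)[C:2](=[O:3])[CH2:6][OH:7]`, how does the barrier move when the energies are taken again at other levels of theory?

Read the structures as drawn. In the reactant `C[C@@H](O)[C@@H:2]([OH:3])[CH:6]=[O:7]`, C2 carries a hydrogen, H2, and a hydroxyl group, O3-H3. On one side of C2 sits the aldehyde group, C6 with its oxygen O7; on the other side sits a carbinol carbon bearing a methyl group and a hydroxyl group of its own, which takes no part in the change. In the product `C[C@@H](O)[C:2](=[O:3])[CH2:6][OH:7]`, the carbonyl group stands at C2 and C6 has become a hydroxymethyl carbon.

Four bonds to hydrogen are involved. C2-H2 breaks and C6-H2 forms, so this hydrogen moves from one carbon to its neighbour. O3-H3 breaks and O7-H3 forms, so the hydroxyl hydrogen passes from one oxygen to the other. C2-O3 rises to a double bond, and C6-O7 drops to a single bond. At the saddle point the reacting atoms form a ring of six atoms. The saddle point and the minima on both sides were optimised at B3LYP-D3(BJ)/def2-SVP; each of the other levels is a single point on those structures.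

What does the dispersion term do to the barrier? What does each of the two levels with the other basis set do? How high is the barrier at each level?

One convention is needed for the energies: what follows is electronic energy at B3LYP-D3(BJ)/def2-SVP in the gas phase wherever nothing else is named, with each barrier counted from the minimum at the reactant end of the path. On the dispersion term the calculation gives a direct statement: at B3LYP-D3(BJ)/def2-SVP, in electronic energy, the D3(BJ) dispersion term moves the barrier, counted from the minimum at the reactant end of the path, by 0.3 kcal/mol, which counts as about the same. Next comes a change of level, and the calculation finds that going from B3LYP-D3(BJ)/def2-SVP to M06-2X/def2-TZVP//B3LYP-D3(BJ)/def2-SVP, in electronic energy in the gas phase, raises the barrier, counted from the minimum at the reactant end of the path, by 2.7 kcal/mol. For the remaining level it finds that going from B3LYP-D3(BJ)/def2-SVP to ωB97M-V/def2-TZVP//B3LYP-D3(BJ)/def2-SVP, in electronic energy in the gas phase, raises the barrier, counted from the minimum at the reactant end of the path, by 1.8 kcal/mol.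

Now the barriers themselves, as the calculation gives them: keeping the structures of the saddle point and of the minima on both sides as B3LYP-D3(BJ)/def2-SVP gave them, the barrier in electronic energy above the minimum at the reactant end of the path in the gas phase is 41.9 kcal/mol at B3LYP-D3(BJ)/def2-SVP, 41.7 kcal/mol at B3LYP/def2-SVP, 44.7 kcal/mol at M06-2X/def2-TZVP and 43.7 kcal/mol at ωB97M-V/def2-TZVP.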